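`Clc1ccccc1[C@@H:7]1[CH:5]=[CH:4][CH2:8][CH:11]=[CH:9]1`

H7-C7 and C8-H8 are the bonds that break in the reaction `Clc1ccccc1[C@@H:7]1[CH:5]=[CH:4][CH2:8][CH:11]=[CH:9]1>>Clc1ccccc1-[c:7]1[cH:5][cH:4][cH:8][cH:11][cH:9]1.[H][H]`. H7-H8 is the bond that forms. The step drawn here, read from left to right, is a loss of dihydrogen from a cyclohexa-1,4-diene to an arene. The reactant `Clc1ccccc1[CH:7]1[CH:5]=[CH:4][CH2:8][CH:11]=[CH:9]1` contains a six-membered ring of carbon atoms with two double bonds, C5-C4 and C11-C9, and two saturated carbons, C7 and C8, which stand opposite each other. C7 is joined to C5 and C9 within the ring, and C8 to C4 and C11. C7 carries H7 and an ortho-chlorophenyl group, with the chlorine on the ring carbon next to the one attached to C7. C8 is a methylene carbon, carrying H8 and a second hydrogen. The two departing hydrogens thus sit on different ring carbons. The products are dihydrogen `[H][H]`, made of H7 and H8, and the biaryl `Clc1ccccc1-[c:7]1[cH:5][cH:4][cH:8][cH:11][cH:9]1`, whose new benzene ring is built from the six carbons of the former diene ring. In it, C7 bears the ortho-chlorophenyl group and no hydrogen, and C8 bears one hydrogen. Geometries from B3LYP-D3(BJ)/def2-SVP; on them electronic energies in the gas phase, barriers from the reactant at its lowest located minimum. The barrier of this step: 45.9 kcal/mol at B3LYP-D3(BJ)/def2-SVP; 46.3 kcal/mol at B3LYP-D3(BJ)/def2-TZVP; the move, +0.4 kcal/mol. Eight of ten of the 100 steps of its class computed alike show a move between +0.2 kcal/mol and +0.6 kcal/mol, with a median of +0.4 kcal/mol: this step lies inside that span. The barrier at B3LYP-D3(BJ)/def2-TZVP of a next step computed alike is estimated by its barrier at B3LYP-D3(BJ)/def2-SVP with the class's median added, give or take 0.2 kcal/mol: it held in eight of ten or more of these steps. Taken as it is, this step's barrier at B3LYP-D3(BJ)/def2-SVP misses the one at B3LYP-D3(BJ)/def2-TZVP by 0.4 kcal/mol; adding the median gives 46.3 kcal/mol and leaves 0.0 kcal/mol: within the allowance. This step belongs to the 100 steps counted.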